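`Br[C:4]#[CH:2].C[BH:3]C`

Bromine sits on C4 of the alkyne `[CH:2]#[C:4]Br`, and C2, the other end of its triple bond, carries one hydrogen. The borane `C[BH:3]C` holds two methyl groups and one hydrogen, H3, on B3. Boron in this molecule has three neighbours, and each alkyne carbon has two. The reaction as drawn is `Br[C:4]#[CH:2].C[BH:3]C>>C[B:3](C)[C:4](Br)=[CH2:2]`. The step drawn here, read from left to right, is a hydroboration of an alkyne by a free monomeric borane, boron and hydrogen adding to one side over four centres. The B3-H3 bond breaks. B3 attaches to the carbon that bears bromine, where the new bond C4-B3 forms, and H3 goes to the terminal carbon, where the new bond C2-H3 forms. C4-C2, drawn triple in the alkyne, is drawn double in the product `[CH2:2]=[C:4](Br)[B:3](C)C`. There C4 bears bromine and boron, C2 bears two hydrogens, and B3 bears C4 in the place of H3. Gas phase, electronic energies, barriers from the separated molecules; the geometries come from B3LYP-D3(BJ)/def2-SVP. This step's barrier reads 2.0 kcal/mol at B3LYP-D3(BJ)/def2-SVP and 3.3 kcal/mol at ωB97M-V/def2-TZVP, a move by +1.3 kcal/mol. Over 126 steps of the class, computed alike, that change has a median of +2.0 kcal/mol; its middle eight tenths run from +1.1 kcal/mol to +3.4 kcal/mol: this step lies inside that span. On a next step computed alike the B3LYP-D3(BJ)/def2-SVP barrier and the class's median together estimate the barrier that ωB97M-V/def2-TZVP would give, allowance 1.4 kcal/mol: in eight of ten cases or more a counted step stayed within the allowance. For this step the sum of 2.0 kcal/mol and the median is 4.0 kcal/mol; the barrier at ωB97M-V/def2-TZVP is 3.3 kcal/mol, 0.7 kcal/mol away, within the allowance; without the median the distance is 1.3 kcal/mol. This step belongs to the 126 steps counted.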